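In `C[C:7](=[CH2:5])[CH-:3][N+:9]#[C:2]c1ccccc1>>C[C:7]1=[CH:3][N:9]=[C:2](c2ccccc2)[CH2:5]1`, which bonds have to be made and broken, what does the barrier of the step come to in two kinds of calculation, and what can be carried to a next step of the same class?

The one bond to be made is C2-C5, and what is lost elsewhere is one bond out of a multiple bond: C2-N9 drops to a double bond and C7-C5 drops to a single bond, while C3-C7 rises to a double bond.

The step drawn here, read from left to right, is a 1,5-electrocyclisation of a C-vinyl nitrile ylide.

In the reactant, C2 carries the phenyl group and is linked to N9, which bears the positive formal charge. N9 is joined to C3, a carbon with one hydrogen and the negative formal charge. C3 is joined to C7, which carries the methyl group and the methylene end C5.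

The product `C[C:7]1=[CH:3][N:9]=[C:2](c2ccccc2)[CH2:5]1` is a five-membered ring of four carbons and one nitrogen, with both formal charges gone. C2 now bears the new bond to C5 beside its phenyl group, and C5 is a ring methylene between C2 and C7.

Electronic energies in the gas phase, barriers from the reactant at its lowest located minimum; both levels on geometries from B3LYP-D3(BJ)/def2-SVP. The barrier of this step: 12.8 kcal/mol at B3LYP-D3(BJ)/def2-SVP; 12.3 kcal/mol at B3LYP-D3(BJ)/def2-TZVP; the move, -0.5 kcal/mol. For that change the class's median is -0.7 kcal/mol over 73 steps computed alike; eight of ten lie between -1.1 kcal/mol and -0.4 kcal/mol; this step lies inside that span. For a next step of this class computed alike, add the class's median to its barrier at B3LYP-D3(BJ)/def2-SVP and allow 0.4 kcal/mol either way for the barrier at B3LYP-D3(BJ)/def2-TZVP: in the class itself that held for eight of ten or more of the steps. If nothing is added, this step's barrier at B3LYP-D3(BJ)/def2-SVP is 0.5 kcal/mol off the one at B3LYP-D3(BJ)/def2-TZVP; once the median is added the distance is 0.2 kcal/mol (the sum: 12.1 kcal/mol): within the allowance. The 73 steps counted do not include this step.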